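`C/[N:5]=[CH:6]/[C:4](OC(F)(F)F)=[N+:2]=[N-:7]>>C[n:5]1[cH:6][c:4](OC(F)(F)F)[n:2][n:7]1` and `C/[N:5]=[CH:6]/[CH:4]=[N+:2]=[N-:7]>>C[n:5]1[cH:6][cH:4][n:2][n:7]1`

The pair shown is made of two reactions of a single class: from left to right as drawn, a ring closure of an alpha-diazoimine to a 1,2,3-triazole each time.

The trifluoromethoxy member and the hydrogen member share one chain on the left-hand side: N5, carrying a methyl group, is double-bonded to C6, C6 is singly bonded to C4, and C4 bears the diazo unit of N2 and N7, with a formal positive charge on N2 and a formal negative charge on N7. On the right-hand side of each member stands a neutral triazole, one five-membered ring of N5, C6, C4, N2 and N7. The right-hand side has one bond that the left-hand side lacks: N5-N7 forms and closes the ring. No connection between two atoms is gone. In a drawing of the ring with localised bonds, N5-C6 and C4-N2 drop to single bonds and C6-C4 rises to a double bond. The group that is changed stands on C4: the trifluoromethoxy member has a trifluoromethoxy group there, bound through its oxygen, and the hydrogen member has a hydrogen atom. On each side of each reaction the group therefore sits on an atom of C6-C4, with N2 between C4 and N7 and with C6 between C4 and N5.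

One definition serves both members: right-hand side less left-hand side, taken between the reactant and the product, each at its lowest located minimum; the reaction energies compared are electronic ones, from the single level B3LYP-D3(BJ)/def2-SVP; the same structures, those optimised in the gas phase, are used in both media; lower means further towards the negative; at 1.0 kcal/mol or less apart, two reaction energies are too close to call. In the gas phase the trifluoromethoxy member shows a reaction energy of -28.5 kcal/mol, the hydrogen member one of -22.2 kcal/mol; the trifluoromethoxy member's reaction energy is the lower of the two, by 6.3 kcal/mol. Taken in a conductor-like polarizable continuum model of toluene, the reaction energy is -31.1 kcal/mol in the trifluoromethoxy member's case and -24.5 kcal/mol in the hydrogen member's: a difference of 6.6 kcal/mol, and the trifluoromethoxy member lies lower. Run the hydrogen member's reaction forwards and the trifluoromethoxy member's backwards, on paper: the energy of that exchange is the hydrogen member's reaction energy less the trifluoromethoxy member's. Putting the conductor-like model of toluene in place of the gas phase shifts the trifluoromethoxy member's reaction energy by -2.6 kcal/mol and the hydrogen member's by -2.3 kcal/mol: the difference goes from +6.3 kcal/mol to +6.6 kcal/mol, a change of 0.3 kcal/mol. For 31 pairs from 31 reactions of the class, a reaction energy shifts by 2.3 kcal/mol in the median, a difference by 0.5 kcal/mol (sizes only); eight in ten differences change by 0.8 kcal/mol at most; for the 23 pairs that can be ranked in the gas phase, the ranking in the conductor-like model of toluene is the same in 23, reversed in none and too close to call in none; that count includes this pair. Looking ahead to the next pair of this class, the difference in the gas phase serves as the estimate in the conductor-like model of toluene, to within 0.8 kcal/mol eight times out of ten; of the 23 ranked pairs the ranking survives in 23; single reaction energies are shifted at least twice as much, 2.3 kcal/mol against 0.5 kcal/mol in the median; whether the continuum model is right in itself, these counts do not say. This pair: a change of 0.3 kcal/mol in the difference, within the 0.8 kcal/mol that covers eight pairs in ten; the trifluoromethoxy member stays the lower member, in the gas phase and in the conductor-like model of toluene.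

How often such an estimate holds was counted on some computed cases of the class; for further cases it may hold less often.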